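What exactly is "the barrier" of this step, when so many numbers can be quoted for it?

Start with the groups around the reacting atoms in `BrC=[C:2]=[O:3].C[C:7](F)=[C:5]=O>>C[C@@:7]1(F)/[C:2](=C/Br)[O:3][C:5]1=O`. On the left, C2 is double bonded to O3 and to a carbon that carries the bromine. In the second molecule, C7 carries a methyl group and a fluorine and is double bonded to C5, which bears its own oxygen. The product is a four-membered ring, with the bromine outside it on an exocyclic double bond. The new bonds are C7-C2 and C5-O3, while C7-C5 and C2-O3 each drop to a single bond.

As drawn, from left to right, this step is a [2+2] cycloaddition of two ketenes to a 4-alkylidene beta-lactone (the diketene type).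

The forecaster reasoned, mistakenly, that two cumulated double bonds must be twisted out of conjugation; a ketene's π bonds are already perpendicular and not conjugated with each other. It reasoned that the four-membered ring must close with two partially charged centres. The forecaster thought the methyl group on C7 would add a cost to the approach. For the whole step the forecaster expected an exothermic change tempered by the cost of closing the ring and by the lost stabilisation of the fluorine-bearing ketene.

Before the first number, one convention: barriers are counted from the separated molecules; unless something else is named they are given in electronic energy, in the gas phase, at ωB97M-V/def2-TZVP//B3LYP-D3(BJ)/def2-SVP. The calculation then finds a 9.3 kcal/mol barrier in electronic energy above the separated molecules at ωB97M-V/def2-TZVP//B3LYP-D3(BJ)/def2-SVP in the gas phase. The blind forecast of 30.0 kcal/mol for the barrier in electronic energy above the separated molecules at ωB97M-V/def2-TZVP//B3LYP-D3(BJ)/def2-SVP in the gas phase was 20.7 kcal/mol too high.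

Go on from that bare value, one kind of energy at a time. Next stands a 10.3 kcal/mol barrier in electronic energy with zero-point energy above the separated molecules at ωB97M-V/def2-TZVP//B3LYP-D3(BJ)/def2-SVP in the gas phase, and then comes a 9.8 kcal/mol barrier in enthalpy above the separated molecules at ωB97M-V/def2-TZVP//B3LYP-D3(BJ)/def2-SVP in the gas phase.

The free energy of activation is the gap in free energy between the saddle point and the starting molecules, and it is the quantity that enters a rate. For this step the calculation arrives at a 22.5 kcal/mol barrier in free energy (harmonic, 1 atm) above the separated molecules at ωB97M-V/def2-TZVP//B3LYP-D3(BJ)/def2-SVP in the gas phase. Going from electronic energy to free energy (harmonic, 1 atm) at B3LYP-D3(BJ)/def2-SVP in the gas phase raises the barrier, counted from the separated molecules, by 13.1 kcal/mol. Another treatment of the low modes gives a 23.2 kcal/mol barrier in free energy (low modes after Grimme, 1 atm) above the separated molecules at ωB97M-V/def2-TZVP//B3LYP-D3(BJ)/def2-SVP in the gas phase. The standard state comes next, with a 20.6 kcal/mol barrier in free energy (harmonic, 1 M) above the separated molecules at ωB97M-V/def2-TZVP//B3LYP-D3(BJ)/def2-SVP in the gas phase and a 21.3 kcal/mol barrier in free energy (low modes after Grimme, 1 M) above the separated molecules at ωB97M-V/def2-TZVP//B3LYP-D3(BJ)/def2-SVP in the gas phase.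

Now keep the geometries and change the method. On the geometries optimised at B3LYP-D3(BJ)/def2-SVP, the saddle point's and those of the minima on both sides, the barrier in electronic energy above the separated molecules in the gas phase comes to 6.1 kcal/mol at B3LYP-D3(BJ)/def2-SVP, 9.2 kcal/mol at M06-2X/def2-TZVP, 8.5 kcal/mol at ωB97X-D/def2-SVP and 9.3 kcal/mol at ωB97M-V/def2-TZVP. Two of those gaps can be spelled out. In electronic energy in the gas phase, the change from B3LYP-D3(BJ)/def2-SVP to M06-2X/def2-TZVP//B3LYP-D3(BJ)/def2-SVP raises the barrier, counted from the separated molecules, by 3.1 kcal/mol. In electronic energy in the gas phase, the change from B3LYP-D3(BJ)/def2-SVP to ωB97X-D/def2-SVP//B3LYP-D3(BJ)/def2-SVP raises the barrier, counted from the separated molecules, by 2.4 kcal/mol.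

Where does the step lead? The path closes with a reaction energy of -41.0 kcal/mol in electronic energy between the minima at the two ends of the path at ωB97M-V/def2-TZVP//B3LYP-D3(BJ)/def2-SVP in the gas phase, beside a reaction energy of -37.3 kcal/mol in electronic energy between the minima at the two ends of the path at B3LYP-D3(BJ)/def2-SVP in the gas phase. The other count gives a reaction energy of -44.5 kcal/mol in electronic energy between the separate, relaxed molecules of the two sides at ωB97M-V/def2-TZVP//B3LYP-D3(BJ)/def2-SVP in the gas phase. To close on the overall change, the blind forecast of -21.0 kcal/mol for the reaction energy in electronic energy between the separate, relaxed molecules of the two sides at ωB97M-V/def2-TZVP//B3LYP-D3(BJ)/def2-SVP in the gas phase was 23.5 kcal/mol too high.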